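At the reactant end of the path stand the two partners of this reaction, each with its bonds as drawn on the left: `[CH2:1]=[N+:4]=[N-:8].C[C:9]#[C:2]c1ccc(Cl)cc1>>C[C:9]1=[C:2](c2ccc(Cl)cc2)[N:8]=[N:4][CH2:1]1`. As drawn, from left to right, this step is a 1,3-dipolar cycloaddition of a diazo compound to an alkyne.

On the left, `[CH2:1]=[N+:4]=[N-:8]` is a chain of three atoms, C1, N4 and N8: C1 is a methylene end, N4 carries the positive formal charge and N8 the negative one. In `C[C:9]#[C:2]c1ccc(Cl)cc1`, C9 and C2 share a triple bond; C9 carries a methyl group and C2 a para-chlorophenyl ring. The right side of the drawing is a ring of five atoms, in the order C1, N4, N8, C2, C9. Two bonds form, C1-C9 and N8-C2, each joining an end of the chain to an end of the triple bond. C1-N4 drops to a single bond. C9-C2 is drawn double in the ring, and N4-N8 is drawn double on both sides. The three atoms of the chain and the two of the triple bond make up the whole ring, so the methyl group and the para-chlorophenyl ring stand outside it. C1 keeps both its hydrogens, and no atom is lost from left to right.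

To follow the path, energies and bond orders need a common footing. Unless the sentence names something else, read every energy as electronic energy at B3LYP-D3(BJ)/def2-SVP in the gas phase and every barrier as measured from the complex of the two partners. Bond orders are Wiberg bond orders in the IAO basis and charges are IAO charges. The pairs to watch are C1 with C9 and N8 with C2. 24% into the stretch of the path in which the bonds change, the electronic energy at B3LYP-D3(BJ)/def2-SVP in the gas phase stands at 20.5 kcal/mol above the complex of the two partners; C1-C9 is 2.22 Å long (bond order 0.29), N8-C2 is 2.51 Å long (0.16).

The drawing leaves the place of the transition state open. Where does it lie? The transition state is reached at 28% of the stretch of the path in which the bonds change.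

How far have the two forming bonds changed there? At the transition state the two forming bonds stand, on average, at 26% of their change in bond order; under 40% counts as early and over 60% as late, so it is early; the per cent of the stretch measures something else, the place on the way.

How high is the climb to the transition state? The calculation gives a 20.7 kcal/mol barrier above the complex of the two partners, in electronic energy at B3LYP-D3(BJ)/def2-SVP in the gas phase. Beside that barrier stands a 22.9 kcal/mol barrier above the complex of the two partners, in electronic energy at ωB97M-V/def2-TZVP//B3LYP-D3(BJ)/def2-SVP in the gas phase.

The drawing shows the two forming bonds absent on the left and complete on the right. Do C1-C9 and N8-C2 change together or one after the other? Along the path C1-C9 changes before N8-C2. C1-C9 has made half of its change by 37% of the stretch of the path in which the bonds change, and N8-C2 has made half of its change by 60% of that stretch. Along the path the bonds change in one stage.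

The ring on the right has C1-C9 and N8-C2 as single bonds. How long are they near the close of the stretch? 97% into the stretch of the path in which the bonds change, the electronic energy at B3LYP-D3(BJ)/def2-SVP in the gas phase stands at 31.1 kcal/mol below the complex of the two partners; C1-C9 is 1.51 Å long (bond order 1.00), N8-C2 is 1.59 Å long (0.96).

The point at 97% of that stretch is not the path's end: its energy stands 16.7 kcal/mol above the minimum at the product end of the path. The step has a reaction energy that comes to -47.8 kcal/mol between the minima at the two ends of the path, in electronic energy at B3LYP-D3(BJ)/def2-SVP in the gas phase.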